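`C[C:7](=[CH2:9])[CH-:6][N+:2](C)=[CH2:8]`

C8-C9, N2-C8, C7-C9 and C6-C7: which of these has to be made, and which broken, in `C[C:7](=[CH2:9])[CH-:6][N+:2](C)=[CH2:8]>>C[C:7]1=[CH:6][N:2](C)[CH2:8][CH2:9]1`?

As drawn, from left to right, this step is a 1,5-electrocyclisation of a C-vinyl azomethine ylide.

C8-C9 is the new bond, and it joins the two methylene ends of the reactant. No connection between atoms breaks. N2-C8 drops to a single bond, and C7-C9 drops to a single bond. C6-C7 rises to a double bond.

What is the molecule on each side of the arrow? The reactant is an open chain with a negative formal charge on C6 and a positive formal charge on N2. The product is a five-membered ring of four carbons and one nitrogen, and it bears no formal charge.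

What sits at the reacting atoms? A methyl group stands on C7 and another methyl group on N2. C6 bears one hydrogen, and C8 and C9 bear two hydrogens each.

The level is B3LYP-D3(BJ)/def2-SVP in the gas phase, for geometries and harmonic frequencies too; both reaction energies are taken between the reactant and the product, each at its lowest located minimum, the reactant side's energy being taken off the product side's; the class is one in which one molecule becomes another. In electronic energy the reaction energy is -39.1 kcal/mol, with zero-point energy -37.3 kcal/mol: this step's correction comes to +1.8 kcal/mol. Zero-point energy is what vibrations hold even at absolute zero; the number of molecules stays the same, so no free motion is traded for vibration: the correction comes from vibrations that have grown stiffer or softer. Class aside, over 14,077 computed steps in which one molecule becomes another, none larger than 26 non-hydrogen atoms, the median of the corrections is 0.0 kcal/mol and four in five fall between -0.9 kcal/mol and +1.8 kcal/mol; without a class to go by, the estimate is the electronic reaction energy itself, give or take 1.8 kcal/mol. Set apart as this class, 124 counted steps show a median correction of +2.1 kcal/mol, with +1.8 kcal/mol to +2.5 kcal/mol for four in five; the step told here stands at the lower end of that range. With the class known, add 2.1 kcal/mol to a further step's electronic reaction energy to get the one with zero-point energy, with a margin of 0.4 kcal/mol, as far as that range reaches from the median; both margins are on the correction between the two kinds of energy, neither on the level's own error. This step by the coarser rule: -39.1 kcal/mol unchanged, against -37.3 kcal/mol from the calculation, a gap of 1.8 kcal/mol, inside that rule's margin of 1.8 kcal/mol. Worked with the class's median, -39.1 kcal/mol plus 2.1 kcal/mol comes to -37.0 kcal/mol, 0.3 kcal/mol from the computed -37.3 kcal/mol, inside the class's margin of 0.4 kcal/mol; of the two the class's rule lands nearer.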